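`O=[c:5]1[o:8][c:9](-c2cccc(-c3ccco3)c2)[n:7][s:1]1`

C9-O8 and S1-C5 are the two bonds that have to break in `O=[c:5]1[o:8][c:9](-c2cccc(-c3ccco3)c2)[n:7][s:1]1>>O=[C:5]=[O:8].c1cc(-c2ccco2)cc([C:9]#[N+:7][S-:1])c1`, and the atom pairs C9-N7 and C5-O8 stay bonded with a changed bond order. The step drawn here, read from left to right, is a loss of carbon dioxide from a 1,3,4-oxathiazol-2-one to a nitrile sulfide.

The reactant is a neutral molecule built on a five-membered ring, whose atoms run S1, C5, O8, C9, N7 and back to S1. Three of the five ring atoms are heteroatoms besides the two carbons, and each of them has two neighbours in the ring: S1 is joined to C5 and N7, O8 to C5 and C9, and N7 to C9 and S1. None of these three bears a substituent. C5 lies between sulfur and oxygen and carries an exocyclic carbonyl oxygen, which has no label. C9 lies between O8 and N7 and carries the one substituent of the ring, a phenyl group. That phenyl group bears a furan ring in the meta position relative to C9, attached through the furan carbon next to the furan oxygen. The phenyl and furan rings have no labelled atoms and stand unchanged on both sides of the arrow.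

With C9-O8 and S1-C5 broken, the ring is open and the molecule falls into two products. In the first, C5-O8 rises to a double bond, and C5 is the central carbon between O8 and the former carbonyl oxygen. In the second, C9-N7 rises to a triple bond, with C9 bearing the aryl group. N7 carries a formal positive charge, and S1 is a terminal sulfur with a formal negative charge and N7 as its one neighbour.

B3LYP-D3(BJ)/def2-SVP for energies, geometries and harmonic frequencies alike, an ideal gas at 298.15 K and 1 atm; in this class one molecule passes through the saddle point, and barriers count from the reactant at its lowest located minimum. The Gibbs free energy of activation is the electronic barrier plus the changes in zero-point energy and thermal enthalpy, plus the entropy term, which is minus the temperature times the change in entropy. In electronic energy 33.6 kcal/mol, in free energy 30.2 kcal/mol: this reaction's correction comes to -3.4 kcal/mol. The entropy term alone comes to -1.9 kcal/mol: a single molecule keeps its translation and nearly all its rotation on the way to the saddle point. 197 reactions counted for the class: a median correction of -3.4 kcal/mol, four in five between -4.0 kcal/mol and -2.9 kcal/mol; here it lies inside that range. What to try on a further reaction of the class: take off 3.4 kcal/mol, allow a margin of 0.6 kcal/mol; at least four cases in five stayed inside that. Here: 30.2 kcal/mol with the median correction, 30.2 kcal/mol by the calculation: 0.0 kcal/mol apart, inside the margin.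

How often such an estimate holds was counted on some computed cases of the class; for further cases it may hold less often.

On the same geometries the more reliable ωB97M-V/def2-TZVP gives this step an electronic barrier of 41.1 kcal/mol.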